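The bonds that have to be made and broken stand in this reaction: `CO[C:5]([CH:2]=[CH2:3])=[CH2:4].c1ccc([CH:9]=[S:6])cc1>>CO[C:5]1=[CH:2][CH2:3][C@@H:9](c2ccccc2)[S:6][CH2:4]1`. The step drawn here, read from left to right, is a hetero-Diels-Alder reaction of a diene with a thiocarbonyl compound.

What are the two molecules? The diene `[CH2:3]=[CH:2][C:5](=[CH2:4])OC` is a chain of four carbons, C3, C2, C5 and C4, with double bonds at C3-C2 and C5-C4 and a single bond at C2-C5. C5 bears a methoxy group, and C3 and C4 are methylene ends. The partner `[S:6]=[CH:9]c1ccccc1` is thiobenzaldehyde, with a carbon-sulfur double bond, C9-S6; C9 bears a phenyl group and one hydrogen.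

Which bonds change? C3-C9 forms, joining one methylene end to the thiocarbonyl carbon. C4-S6 forms, joining the other methylene end to sulfur. C3-C2 and C5-C4 each drop to a single bond, C9-S6 drops to a single bond, and C2-C5 rises to a double bond.

What is new in the product? The molecule `CO[C:5]1=[CH:2][CH2:3][C@@H:9](c2ccccc2)[S:6][CH2:4]1` has a six-membered ring holding sulfur. C5 bears the methoxy group on the new double bond, and C9 is a stereocentre bearing phenyl, hydrogen, sulfur and C3.

In this class two molecules meet at the saddle point; level, geometries and harmonic frequencies: B3LYP-D3(BJ)/def2-SVP, gas phase; both barriers count from the separated molecules. A barrier with zero-point energy is the electronic barrier plus the change in the energy that vibrations retain at absolute zero. This step has an electronic barrier of 5.8 kcal/mol; with zero-point energy it stands at 6.8 kcal/mol: a correction of +1.0 kcal/mol. Counted over 148 of the class's steps, the correction has a median of +1.4 kcal/mol; the middle four fifths reach from +0.9 kcal/mol to +1.8 kcal/mol; the step told here lies inside that range. With only the electronic barrier of a further step in hand: add 1.4 kcal/mol, keep 0.5 kcal/mol as margin; at least four of five counted steps lay inside. For this step the sum is 7.2 kcal/mol, the computed barrier 6.8 kcal/mol: a gap of 0.4 kcal/mol, inside the margin.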